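`C/[N+:5]([CH2-:9])=[CH:2]\C#N.C[C:6]#[CH:1]>>C[N:5]1[CH2:9][CH:1]=[C:6](C)[C@@H:2]1C#N`

`C=C/[CH:2]=[N+:5](\C)[CH2-:9].C[C:6]#[CH:1]>>C=C[C@@H:2]1[N:5](C)[CH2:9][CH:1]=[C:6]1C`

The pair shown is made of two reactions of a single class: from left to right as drawn, a 1,3-dipolar cycloaddition of an azomethine ylide to an alkyne each time.

The cyano member and the vinyl member differ in a single group: the substituent on C2 is a cyano group in the cyano member and a vinyl group in the vinyl member. On the left-hand side of each reaction stand two separate molecules, an azomethine ylide and an alkyne. The ylide carries a formal positive charge on N5 and a formal negative charge on the methylene carbon C9, and N5 is doubly bonded to C2. The alkyne has its triple bond between C6 and the terminal carbon C1. On the right-hand side stands one neutral molecule with a five-membered ring of N5, C9, C1, C6 and C2. Two bonds are new there, C2-C6 and C9-C1. C6-C1 is a double bond on that side, and the double bond at N5 is a single bond. The changed group sits directly on C2 on both sides, on an atom of the new C2-C6 bond.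

At neither level is a structure relaxed again: reactants and products stand as optimised at B3LYP-D3(BJ)/def2-SVP; lower means more negative or less positive, and a lower member is named only where the two differ by more than 1.0 kcal/mol; both reaction energies are defined alike: the difference between the separate, relaxed molecules of the two sides, with the left-hand side subtracted; the four reaction energies are electronic energies, computed for the gas phase. At B3LYP/def2-SVP the cyano member shows a reaction energy of -66.2 kcal/mol, the vinyl member one of -70.3 kcal/mol: a difference of 4.1 kcal/mol, and the vinyl member lies lower. The cyano member's reaction energy at B3LYP-D3(BJ)/def2-SVP amounts to -72.6 kcal/mol, the vinyl member's to -77.0 kcal/mol; the vinyl member's reaction energy is the lower of the two, by 4.4 kcal/mol. The difference, the vinyl member's reaction energy less the cyano member's, is what a formal exchange would cost or give: the vinyl member's reaction forwards together with the cyano member's backwards. Between B3LYP/def2-SVP and B3LYP-D3(BJ)/def2-SVP the shifts in reaction energy are -6.4 kcal/mol for the cyano member, -6.7 kcal/mol for the vinyl member; the difference was -4.1 kcal/mol and becomes -4.4 kcal/mol: a change of 0.3 kcal/mol. In this class, where 545 pairs of 374 reactions are counted, 0.6 kcal/mol is the median size of a difference's change, 7.2 kcal/mol that of a reaction energy's shift; in eight pairs out of ten the change is 1.1 kcal/mol or less; ranking is possible at B3LYP/def2-SVP for 483 pairs: at B3LYP-D3(BJ)/def2-SVP the ranking comes out the same in 462, opposite in none, too close to call in 21; that count includes this pair. In the case of one more pair from this class, take the difference as it stands at B3LYP/def2-SVP and use that value at B3LYP-D3(BJ)/def2-SVP: eight pairs out of ten stay within 1.1 kcal/mol; the lower member stays the lower in 462 of 483 pairs that can be ranked; the 0.6 kcal/mol of a difference compares with 7.2 kcal/mol for a reaction energy on its own: at least double; what is measured is the change of level, not the error of either level. In this pair the difference changes by 0.3 kcal/mol, within the rule's 1.1 kcal/mol; at B3LYP/def2-SVP as at B3LYP-D3(BJ)/def2-SVP, the lower reaction energy belongs to the vinyl member.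

How often such an estimate holds was counted on some computed cases of the class; for further cases it may hold less often.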